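Start with what you can read off the drawing of `C/[C:1]([N:8]=[N+:5]=[N-:3])=[N:4]\c1ccc(-c2ccc(Br)cc2)cc1`. C1 carries a methyl group, a double bond to N4 and the azide chain, which runs from N8 through N5 to N3. N4 carries the biaryl group, and the bromine sits on the outer ring of that group. N3 is drawn with a formal negative charge.

What has to happen? Follow the labels through the step: `C/[C:1]([N:8]=[N+:5]=[N-:3])=[N:4]\c1ccc(-c2ccc(Br)cc2)cc1>>C[c:1]1[n:8][n:5][n:3][n:4]1-c1ccc(-c2ccc(Br)cc2)cc1`. As drawn, from left to right, this step is an azide-tetrazole ring closure. One new bond forms, N4-N3. The product carries a five-membered ring of four nitrogens and one carbon. As drawn, no bond breaks. C1-N8, N4-C1, N8-N5 and N5-N3 stay in place, and their orders shift.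

What would you predict from the drawing alone? The forecaster reasoned that N4 should use its lone pair to reach toward N3. The forecaster assumed that the azide chain already stood on the lone-pair side of N4. The forecaster thought the biaryl group should withdraw some of that lone pair and slow the closure a little. It expected a large driving force toward the ring and therefore a long forming bond at the saddle point.

Now go to the saddle point itself. How far apart are the two nitrogens there? The optimised structure has N4-N3 at 2.16 Å at the transition state, against N4-N3 at 1.36 Å at the product end of the path. Concerning this distance, the blind forecast of 2.00 Å for N4-N3 at the transition state was 0.16 Å too short.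

How much bonding is there at this point? By bond order is meant the Wiberg bond order in the IAO basis, by charge the IAO charge, at B3LYP-D3(BJ)/def2-SVP. You see N4-N3 with a bond order of 0.33 at the transition state, beside N5-N3 with a bond order of 2.21. Around the carbon, the calculation has C1-N8 with a bond order of 1.15 and N4-C1 with a bond order of 1.67. N4-N3 has made 25% of its change in bond order. The saddle point is early. The path runs in one stage.

How high is the climb? The level is M06-2X/def2-TZVP//B3LYP-D3(BJ)/def2-SVP in the gas phase and the energies are given in electronic energy, unless something else is named; a barrier is counted from the minimum at the reactant end of the path. The calculation gives a barrier of 17.8 kcal/mol in electronic energy above the minimum at the reactant end of the path at M06-2X/def2-TZVP//B3LYP-D3(BJ)/def2-SVP in the gas phase. The blind forecast of 19.0 kcal/mol for the barrier in electronic energy above the minimum at the reactant end of the path at M06-2X/def2-TZVP//B3LYP-D3(BJ)/def2-SVP in the gas phase was 1.2 kcal/mol too high, which counts as a hit. And where does the step end? The ring closure comes out with a reaction energy of -15.0 kcal/mol in electronic energy between the minima at the two ends of the path at M06-2X/def2-TZVP//B3LYP-D3(BJ)/def2-SVP in the gas phase.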